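Look at what sits on the atoms that will react. In the azide `COC(=O)[N:5]=[N+:8]=[N-:4]` you find the ester group on N5, at one end of the chain of three nitrogens; N8 stands in the middle, and N4 at the other end carries no group at all. In the diene `C=CC[CH:2]=[CH2:6]` the reacting double bond is C2-C6. C2 carries the allyl group, and C6 is a bare methylene end. The remaining double bond of the diene stands apart from these atoms and carries no label.

So what can these two molecules do? Each end of the azide can bond to one end of the double bond, and that leaves two ways to pair them. One path, substituted carbon at substituted nitrogen, joins N5 to C2 and N4 to C6: `COC(=O)[N:5]=[N+:8]=[N-:4].C=CC[CH:2]=[CH2:6]>>C=CC[C@H:2]1[N:5](C(=O)OC)[N:8]=[N:4][CH2:6]1`. The other, substituted carbon at terminal nitrogen, joins N5 to C6 and N4 to C2: `COC(=O)[N:5]=[N+:8]=[N-:4].C=CC[CH:2]=[CH2:6]>>C=CC[C@@H:2]1[N:4]=[N:8][N:5](C(=O)OC)[CH2:6]1`. On both paths two bonds form, a ring of five atoms closes, and C2-C6 and N5-N8 each drop to a single bond. In `C=CC[C@@H:2]1[CH2:6][N:4]=[N:8][N:5]1C(=O)OC` the nitrogen with the ester group and the carbon with the allyl group are bonded to each other. In `C=CC[C@H:2]1[CH2:6][N:5](C(=O)OC)[N:8]=[N:4]1` the ring puts C6 between them.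

What would you guess from the drawings alone? The forecaster reasoned that the ester group on N5 would draw electron density out of the azide and lower its empty orbital. It reasoned that the main interaction should then join that empty orbital to the filled orbital of the alkene. The forecaster pictured the largest lobe of the empty orbital on N4 and the largest lobe of the filled orbital on C6. It concluded that the best overlap would pair N4 with C6 and N5 with C2. The forecaster expected that the substituted carbon at substituted nitrogen path would have the lower barrier, and it guessed a definite size for the gap.

For every energy from here on, the level is ωB97M-V/def2-TZVP//B3LYP-D3(BJ)/def2-SVP in the gas phase, the energies are given in electronic energy and a barrier is counted from the separated molecules, unless something else is named. On the order of the two barriers, the blind forecast that the substituted carbon at substituted nitrogen path would have the lower barrier holds: the barrier in electronic energy above the separated molecules at ωB97M-V/def2-TZVP//B3LYP-D3(BJ)/def2-SVP in the gas phase on the substituted carbon at substituted nitrogen path, 18.8 kcal/mol, is lower than that on the substituted carbon at terminal nitrogen path, 19.9 kcal/mol. The blind forecast of 2.0 kcal/mol for the gap by which the substituted carbon at substituted nitrogen path would lie below the other, both barriers taken in electronic energy above the separated molecules at ωB97M-V/def2-TZVP//B3LYP-D3(BJ)/def2-SVP in the gas phase, came out 0.9 kcal/mol too large, which counts as a hit.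

What do the two transition states look like? Before you read the bonds, take this convention: the bond orders are of Wiberg's kind, in the IAO basis, at B3LYP-D3(BJ)/def2-SVP. Begin with the substituted carbon at substituted nitrogen path. N5-C2 has covered 29% of the way to its product bond order at the transition state of the substituted carbon at substituted nitrogen path, and N4-C6 has covered 37% of the way to its product bond order. Now the rival, the substituted carbon at terminal nitrogen path. N5-C6 has covered 31% of the way to its product bond order at the transition state of the substituted carbon at terminal nitrogen path, and N4-C2 has covered 35% of the way to its product bond order.

Now you can set the two paths side by side. The substituted carbon at substituted nitrogen path is favoured over the substituted carbon at terminal nitrogen path, of the paths computed, and the barrier in electronic energy above the separated molecules at ωB97M-V/def2-TZVP//B3LYP-D3(BJ)/def2-SVP in the gas phase of the substituted carbon at terminal nitrogen path lies 1.1 kcal/mol above that of the substituted carbon at substituted nitrogen path.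

What sets the two transition states apart? Ask about the mean progress of the new bonds. The mean share of their change in bond order that the two forming bonds have made at the transition state of the substituted carbon at substituted nitrogen path, 33%, and that at the transition state of the substituted carbon at terminal nitrogen path, 33%, are about the same. And how evenly do the two bonds form at each saddle point? The synchronicity at the transition state of the substituted carbon at substituted nitrogen path, 0.88, is smaller than that at the transition state of the substituted carbon at terminal nitrogen path, 0.94. Where do the saddle points stand along the way from reactants to product? The transition state is early in both paths.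

How do the two products compare? The reaction energy in electronic energy between the separate, relaxed molecules of the two sides at ωB97M-V/def2-TZVP//B3LYP-D3(BJ)/def2-SVP in the gas phase on the substituted carbon at substituted nitrogen path, -33.6 kcal/mol, and that on the substituted carbon at terminal nitrogen path, -33.0 kcal/mol, are about the same. One further pair of barriers remains for you to weigh. The barrier in electronic energy above the separated molecules at B3LYP-D3(BJ)/def2-SVP in the gas phase on the substituted carbon at substituted nitrogen path, 11.1 kcal/mol, is lower than that on the substituted carbon at terminal nitrogen path, 12.4 kcal/mol.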